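`Br[C:3]([CH:1]=[CH2:2])=[CH2:4].O=C[CH:7]=[CH2:9]`

What goes along with the barrier when the group on C3 of the diene is changed in its ring-forming addition to `[CH2:9]=[CH:7]C=O`?

The one position that varies is C3, and ten groups are tried there: bromo, methoxy, cyclopropyl, trifluoromethyl, chloro, acetoxy, ethyl, methylsulfonyl, methyl and fluoro. Everything else stays the same from member to member. The partner is always `[CH2:9]=[CH:7]C=O`, in which C7 and C9 are joined by a double bond and C7 carries the aldehyde group. The diene always has four chain carbons, with double bonds between C2 and C1 and between C3 and C4, and a single bond between C1 and C3. The bromo member, `Br[C:3]([CH:1]=[CH2:2])=[CH2:4].O=C[CH:7]=[CH2:9]>>O=C[C@H:7]1[CH2:4][C:3](Br)=[CH:1][CH2:2][CH2:9]1`, can serve as the drawing for all ten, as every member uses the same labels on the reacting carbons.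

Two bonds form in each member: C2-C9 and C4-C7. The reacting atoms C1, C2, C9, C7, C4 and C3 thereby form a ring of six atoms. C1-C3 rises to a double bond. C2-C1 drops to a single bond, C3-C4 drops to a single bond, and C9-C7 drops to a single bond. Both molecules end up whole in one product, here `O=C[C@@H:7]1[CH2:9][CH2:2][CH:1]=[C:3](Br)[CH2:4]1`, and the ring double bond of that product lies between C1 and C3.

Where does the varied group sit relative to all this? It stays on C3, which is a ring atom and takes part in neither new bond. C3 is bonded to C4, and C4 is the carbon that joins C7, the atom with the aldehyde group. C2 is bonded to C1, and C1 is bonded to C3. The group therefore stands one bond from C4 and two bonds from C2, on every member alike.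

As drawn, the members divide into four groups by the atom attached to C3. In the methyl, ethyl, cyclopropyl and trifluoromethyl members it is a carbon. That carbon belongs to a three-membered ring in `C=CC(=C)C1CC1` and carries three fluorine atoms in `C=CC(=C)C(F)(F)F`. In the methoxy and acetoxy members it is an oxygen, and in `C=CC(=C)OC(C)=O` that oxygen is joined to a carbonyl carbon. In the fluoro, chloro and bromo members it is the halogen atom itself. In the methylsulfonyl member, `C=CC(=C)S(C)(=O)=O`, it is a sulfur carrying two oxygens and a methyl group.

The ring size and the two new bonds are thus common to all ten, and only the group on C3 changes. How high are the barriers, and do members with the same attached atom stand side by side?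

Energies are given in electronic energy at ωB97M-V/def2-TZVP//B3LYP-D3(BJ)/def2-SVP in the gas phase, unless something else is named, and a barrier is counted from the separated molecules. In the case with sulfur on C3, the lowest barrier in electronic energy above the separated molecules at ωB97M-V/def2-TZVP//B3LYP-D3(BJ)/def2-SVP in the gas phase in the series is 13.8 kcal/mol, for the methylsulfonyl member. One pair crosses from oxygen to a halogen, and there the barrier in electronic energy above the separated molecules at ωB97M-V/def2-TZVP//B3LYP-D3(BJ)/def2-SVP in the gas phase for the methoxy member, 18.9 kcal/mol, is higher than that for the bromo member, 17.3 kcal/mol. A second pair sets a halogen against a carbon, and the barrier in electronic energy above the separated molecules at ωB97M-V/def2-TZVP//B3LYP-D3(BJ)/def2-SVP in the gas phase for the fluoro member, 18.2 kcal/mol, is higher than that for the methyl member, 16.5 kcal/mol. In a third pair, again a halogen against a carbon, the barrier in electronic energy above the separated molecules at ωB97M-V/def2-TZVP//B3LYP-D3(BJ)/def2-SVP in the gas phase for the chloro member, 17.4 kcal/mol, is higher than that for the trifluoromethyl member, 15.6 kcal/mol. A fourth pair crosses from oxygen to carbon, where the barrier in electronic energy above the separated molecules at ωB97M-V/def2-TZVP//B3LYP-D3(BJ)/def2-SVP in the gas phase for the acetoxy member, 15.3 kcal/mol, and that for the ethyl member, 16.0 kcal/mol, are about the same. That leaves a barrier for the cyclopropyl member of 16.0 kcal/mol in electronic energy above the separated molecules at ωB97M-V/def2-TZVP//B3LYP-D3(BJ)/def2-SVP in the gas phase. The spread comes out as a range of 5.1 kcal/mol between the lowest and the highest value of the barrier in electronic energy above the separated molecules at ωB97M-V/def2-TZVP//B3LYP-D3(BJ)/def2-SVP in the gas phase in the series.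

How far have the two new bonds come at the saddle point, and which of them has come further? By bond order is meant the Wiberg bond order in the IAO basis, at B3LYP-D3(BJ)/def2-SVP. The transition state is early in all ten members. With sulfur on C3, the saddle point has 2.11 Å for C2-C9 and 2.53 Å for C4-C7 at the transition state of the methylsulfonyl member. C2-C9 stands at 43% of its change in bond order, and C4-C7 stands at 23% of its change in bond order. With oxygen on C3, the optimised structure shows 2.02 Å for C2-C9 and 2.53 Å for C4-C7 at the transition state of the methoxy member. C2-C9 stands at 49% of its change in bond order, and C4-C7 stands at 23% of its change in bond order. With a halogen on C3, one case has 2.08 Å for C2-C9 and 2.53 Å for C4-C7 at the transition state of the bromo member. C2-C9 is further along than C4-C7 at the transition state of the bromo member. With carbon on C3, one case has 2.04 Å for C2-C9 and 2.57 Å for C4-C7 at the transition state of the methyl member. C2-C9 stands at 47% of its change in bond order, and C4-C7 stands at 21% of its change in bond order.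

The next quantity is the energy of the whole step, from the two molecules to the ring. Every product has the same ring and the same aldehyde group on C7, and the products differ only in what stands on C3. For sulfur on C3, the calculation finds a reaction energy for the methylsulfonyl member of -50.5 kcal/mol in electronic energy between the separate, relaxed molecules of the two sides at ωB97M-V/def2-TZVP//B3LYP-D3(BJ)/def2-SVP in the gas phase. The two cases with oxygen on C3 have a reaction energy for the acetoxy member of -48.4 kcal/mol in electronic energy between the separate, relaxed molecules of the two sides at ωB97M-V/def2-TZVP//B3LYP-D3(BJ)/def2-SVP in the gas phase and a reaction energy for the methoxy member of -45.4 kcal/mol in electronic energy between the separate, relaxed molecules of the two sides at ωB97M-V/def2-TZVP//B3LYP-D3(BJ)/def2-SVP in the gas phase. The halogens come to a reaction energy for the bromo member of -46.8 kcal/mol in electronic energy between the separate, relaxed molecules of the two sides at ωB97M-V/def2-TZVP//B3LYP-D3(BJ)/def2-SVP in the gas phase, a reaction energy for the chloro member of -46.6 kcal/mol in electronic energy between the separate, relaxed molecules of the two sides at ωB97M-V/def2-TZVP//B3LYP-D3(BJ)/def2-SVP in the gas phase and a reaction energy for the fluoro member of -45.7 kcal/mol in electronic energy between the separate, relaxed molecules of the two sides at ωB97M-V/def2-TZVP//B3LYP-D3(BJ)/def2-SVP in the gas phase. With carbon on C3, two of the cases have a reaction energy for the trifluoromethyl member of -48.9 kcal/mol in electronic energy between the separate, relaxed molecules of the two sides at ωB97M-V/def2-TZVP//B3LYP-D3(BJ)/def2-SVP in the gas phase and a reaction energy for the methyl member of -45.6 kcal/mol in electronic energy between the separate, relaxed molecules of the two sides at ωB97M-V/def2-TZVP//B3LYP-D3(BJ)/def2-SVP in the gas phase. The remaining two have a reaction energy for the ethyl member of -46.0 kcal/mol in electronic energy between the separate, relaxed molecules of the two sides at ωB97M-V/def2-TZVP//B3LYP-D3(BJ)/def2-SVP in the gas phase and a reaction energy for the cyclopropyl member of -45.9 kcal/mol in electronic energy between the separate, relaxed molecules of the two sides at ωB97M-V/def2-TZVP//B3LYP-D3(BJ)/def2-SVP in the gas phase.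

Does the reaction energy go along with the barrier here?

Among the ten members, in every pair that differs in both, the lower barrier in electronic energy above the separated molecules at ωB97M-V/def2-TZVP//B3LYP-D3(BJ)/def2-SVP in the gas phase goes with the lower reaction energy between the separate, relaxed molecules of the two sides; in ten further pairs the barrier differs though the reaction energy does not.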